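`CC(=O)[C:8](C)=[N+:1]=[N-:7].C/[N:3]=[CH:4]/CC(F)F`

Good, let us take this case together. Start with the ring of five atoms in which the bonds change: C8, N1, N7, N3 and C4. Here is the reaction as drawn: `CC(=O)[C:8](C)=[N+:1]=[N-:7].C/[N:3]=[CH:4]/CC(F)F>>CC(=O)[C@@:8]1(C)[N:1]=[N:7][N:3](C)[C@@H:4]1CC(F)F`. The step drawn here, read from left to right, is a 1,3-dipolar cycloaddition of a diazo compound to an imine.

What do you have on the left? Take the diazo compound `CC(=O)[C:8](C)=[N+:1]=[N-:7]`. Its C8 carries a methyl group and an acetyl group, and it is joined to N1, which in turn is joined to N7, so three of the ring atoms come from this molecule as one chain. N1 bears the formal plus charge and N7 the formal minus charge. The imine `C/[N:3]=[CH:4]/CC(F)F` brings the other two ring atoms, joined by a double bond: N3, with its methyl group, and C4, with its hydrogen and its difluoroethyl group.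

Now read the right side. Two bonds form, C8-C4 and N7-N3, and each of them joins one molecule to the other, so the chain of three atoms and the pair close up into a ring. C8-N1 drops to a single bond. C4-N3 drops to a single bond. Go round the product ring and you meet C8, N1, N7, N3, C4 and then C8 again, with N1 and N7 drawn joined by a double bond. Every substituent stays on its atom: you will find the methyl group on N3, the methyl and acetyl groups on C8, and the difluoroethyl group on C4.

Two conventions come in here. Energies are given in electronic energy at B3LYP-D3(BJ)/def2-SVP in the gas phase and a barrier is counted from the complex of the two partners, unless something else is named. The charges are IAO charges and the bond orders are of Wiberg's kind, in the IAO basis.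

Now follow the path from the reactant end, and keep your eye on the atoms C8 and C4, and on N7 and N3. 25% of the way along the stretch of the path in which the bonds change, the electronic energy at B3LYP-D3(BJ)/def2-SVP in the gas phase lies 26.0 kcal/mol above the complex of the two partners; C8-C4 measures 2.28 Å (bond order 0.23), N7-N3 measures 2.24 Å (0.18).

Where does the transition state lie? 41% of the stretch of the path in which the bonds change lies before the transition state.

How high does it stand? The calculation gives a barrier of 30.1 kcal/mol in electronic energy above the complex of the two partners at B3LYP-D3(BJ)/def2-SVP in the gas phase. Right beside that stands a barrier of 30.3 kcal/mol in electronic energy above the complex of the two partners at ωB97M-V/def2-TZVP//B3LYP-D3(BJ)/def2-SVP in the gas phase.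

And how far have the forming bonds come there? At the transition state the two forming bonds stand, on average, at 42% of their change in bond order; under 40% counts as early and over 60% as late, so it is central; the per cent of the stretch measures something else, the place on the way. The path runs in one stage.

Then look again at C8-C4 and N7-N3, the two new bonds. 49% of the way along the stretch of the path in which the bonds change, the electronic energy at B3LYP-D3(BJ)/def2-SVP in the gas phase lies 28.4 kcal/mol above the complex of the two partners; C8-C4 measures 1.93 Å (bond order 0.64), N7-N3 measures 1.98 Å (0.52).

From the point at 49% of that stretch the energy has 34.5 kcal/mol yet to fall to the minimum at the product end of the path. The step has a reaction energy of -6.1 kcal/mol in electronic energy between the minima at the two ends of the path at B3LYP-D3(BJ)/def2-SVP in the gas phase.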